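The ring in which the bonds change has five atoms at the saddle point, and the reaction as drawn carries their labels: `[N-:2]=[N+:9]=[O:3].C[C:1](C)=[CH:5]C1OCCO1>>C[C:1]1(C)[O:3][N:9]=[N:2][C@H:5]1C1OCCO1`. The step drawn here, read from left to right, is a 1,3-dipolar cycloaddition of nitrous oxide to an alkene.

Take the atoms in turn. O3, N9 and N2 form the chain of nitrous oxide, with N9 in the middle bearing a formal plus charge and N2 at the end bearing a formal minus charge. C1 and C5 are the two carbons of the double bond: C1 bears two methyl groups, and C5 bears a hydrogen and the ring with two oxygen atoms. O3-C1 forms and N2-C5 forms. C1-C5 drops to a single bond. O3-N9 drops to a single bond.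

What has to be known before a barrier can be quoted? To start with, where the structures come from: the saddle point and the minima on both sides were optimised at B3LYP-D3(BJ)/def2-SVP in the gas phase, and every other level here is a single point on those geometries. What stays open? How far does the barrier of this one saddle point differ from level to level, and in which direction? And how does the reaction energy stand at each level? Here the level is B3LYP-D3(BJ)/def2-SVP in the gas phase, energies are told in electronic energy and a barrier is measured from the separated molecules, save where something else is named.

The sceptic begins with the shifts. In electronic energy in the gas phase, the change from B3LYP-D3(BJ)/def2-SVP to B3LYP/def2-SVP//B3LYP-D3(BJ)/def2-SVP raises the barrier, counted from the separated molecules, by 5.9 kcal/mol. The basis set is the next thing to change. In electronic energy in the gas phase, the change from B3LYP-D3(BJ)/def2-SVP to B3LYP/6-31G(d)//B3LYP-D3(BJ)/def2-SVP raises the barrier, counted from the separated molecules, by 4.6 kcal/mol (this shift includes the effect of dropping the dispersion correction). What of the level that differs from that of the geometry in its basis set alone? In electronic energy in the gas phase, the change from B3LYP-D3(BJ)/def2-SVP to B3LYP-D3(BJ)/def2-TZVP//B3LYP-D3(BJ)/def2-SVP raises the barrier, counted from the separated molecules, by 4.0 kcal/mol. A second functional remains, with two basis sets, and the first of them comes up for questioning now. In electronic energy in the gas phase, the change from B3LYP-D3(BJ)/def2-SVP to M06-2X/6-311+G(d,p)//B3LYP-D3(BJ)/def2-SVP raises the barrier, counted from the separated molecules, by 5.0 kcal/mol. One last level is left to ask about. In electronic energy in the gas phase, the change from B3LYP-D3(BJ)/def2-SVP to M06-2X/def2-TZVP//B3LYP-D3(BJ)/def2-SVP raises the barrier, counted from the separated molecules, by 9.1 kcal/mol.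

A shift is only a difference, and the reader still has to know the barrier itself, in the same order. The starting point is a barrier of 20.4 kcal/mol at B3LYP-D3(BJ)/def2-SVP in the gas phase, in electronic energy, above the separated molecules. The first single point carries a barrier of 26.3 kcal/mol at B3LYP/def2-SVP//B3LYP-D3(BJ)/def2-SVP in the gas phase, in electronic energy, above the separated molecules. The second carries a barrier of 25.0 kcal/mol at B3LYP/6-31G(d)//B3LYP-D3(BJ)/def2-SVP in the gas phase, in electronic energy, above the separated molecules. The third carries a barrier of 24.4 kcal/mol at B3LYP-D3(BJ)/def2-TZVP//B3LYP-D3(BJ)/def2-SVP in the gas phase, in electronic energy, above the separated molecules. The fourth carries a barrier of 25.4 kcal/mol at M06-2X/6-311+G(d,p)//B3LYP-D3(BJ)/def2-SVP in the gas phase, in electronic energy, above the separated molecules. The fifth carries a barrier of 29.5 kcal/mol at M06-2X/def2-TZVP//B3LYP-D3(BJ)/def2-SVP in the gas phase, in electronic energy, above the separated molecules.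

That leaves the other end of the path, the closed ring of the product. What does each level say of the two sides? The level of the geometry has a reaction energy of -12.4 kcal/mol at B3LYP-D3(BJ)/def2-SVP in the gas phase, in electronic energy, between the separate, relaxed molecules of the two sides. The first single point carries a reaction energy of -6.9 kcal/mol at B3LYP/def2-SVP//B3LYP-D3(BJ)/def2-SVP in the gas phase, in electronic energy, between the separate, relaxed molecules of the two sides. The second carries a reaction energy of -10.5 kcal/mol at B3LYP/6-31G(d)//B3LYP-D3(BJ)/def2-SVP in the gas phase, in electronic energy, between the separate, relaxed molecules of the two sides. The third carries a reaction energy of -7.4 kcal/mol at B3LYP-D3(BJ)/def2-TZVP//B3LYP-D3(BJ)/def2-SVP in the gas phase, in electronic energy, between the separate, relaxed molecules of the two sides. The fourth carries a reaction energy of -18.7 kcal/mol at M06-2X/6-311+G(d,p)//B3LYP-D3(BJ)/def2-SVP in the gas phase, in electronic energy, between the separate, relaxed molecules of the two sides. The fifth carries a reaction energy of -14.4 kcal/mol at M06-2X/def2-TZVP//B3LYP-D3(BJ)/def2-SVP in the gas phase, in electronic energy, between the separate, relaxed molecules of the two sides.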